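As drawn in `CC[C:9]1=[CH:4][CH:12]=[C:6](C)[CH2:1][CH2:13]1.Cl[C:5]#[CH:2]>>CC[c:9]1[cH:4][cH:12][c:6](C)[cH:1][cH:13]1.Cl[CH:5]=[CH2:2]`, the reacting atoms of the ring, C1 and C13, are adjacent methylene carbons: C1 is joined to C6, which bears a methyl group, and C13 is joined to C9, which bears an ethyl group. The six-membered ring holds two double bonds, C9-C4 and C12-C6, linked through C4-C12. Of the alkyne carbons, C5 bears chlorine and C2 bears hydrogen. The step drawn here, read from left to right, is a transfer of two hydrogens from a cyclohexadiene to an alkyne, drawn as one step. The bonds H1-C1 and C13-H13 break, and H1-C2 and H13-C5 form: each alkyne carbon receives one hydrogen, H1 from C1 going to C2 and H13 from C13 going to C5. New in the products are a benzene ring, in which C1 and C13 each bear one hydrogen, and chloroethene, in which C2-C5 is a double bond, C5 bears chlorine and the former H13, and C2 bears the former H1 and a second hydrogen. Gas phase, electronic energies, barriers from the separated molecules; the geometries come from B3LYP-D3(BJ)/def2-SVP. At M06-2X/def2-TZVP this step's barrier is 32.7 kcal/mol, at ωB97M-V/def2-TZVP 32.5 kcal/mol: a move by -0.2 kcal/mol. In its class 46 steps are computed alike, median move 0.0 kcal/mol; eight of ten moves range from -0.4 kcal/mol to +0.6 kcal/mol: this step lies inside that span. A small median move, 0.0 kcal/mol: the allowance is what to mind; the class's median added to the barrier at M06-2X/def2-TZVP estimates the barrier at ωB97M-V/def2-TZVP for a next step computed alike, 0.6 kcal/mol being the allowance: it held in eight of ten or more of these steps. With nothing added this step's barriers at M06-2X/def2-TZVP and at ωB97M-V/def2-TZVP lie 0.2 kcal/mol apart; after the median is added the sum, 32.7 kcal/mol, stands 0.2 kcal/mol away, within the allowance. The 46 steps counted include this step.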